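`O=[C:5]1[CH2:7][CH2:3][N:9]1c1c(F)c(F)c(F)c(F)c1F`

What comes apart in this beta-lactam, and what stands on each side of the arrow?

Start with the groups on the reacting atoms: N9 carries a pentafluorophenyl group, C5 carries a carbonyl oxygen, and C7 and C3 each carry two hydrogens. With those labels, the step is drawn as `O=[C:5]1[CH2:7][CH2:3][N:9]1c1c(F)c(F)c(F)c(F)c1F>>O=[C:5]=[N:9]c1c(F)c(F)c(F)c(F)c1F.[CH2:7]=[CH2:3]`. The step drawn here, read from left to right, is a [2+2] cycloreversion of a beta-lactam to an alkene and an isocyanate.

The reactant `O=[C:5]1[CH2:7][CH2:3][N:9]1c1c(F)c(F)c(F)c(F)c1F` is a cyclic amide with a four-membered ring. Within that ring, C5 is bonded to C7 and N9, and C3 links C7 to N9. Beyond its two ring partners, N9 has a third neighbour, the ring carbon of the pentafluorophenyl group.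

The right-hand side holds two separate molecules. One is the isocyanate `O=[C:5]=[N:9]c1c(F)c(F)c(F)c(F)c1F`, in which C5 stands between its oxygen and N9, with a double bond to each, and N9 bears the pentafluorophenyl group. The other is ethylene, `[CH2:7]=[CH2:3]`, built from C7 and C3 and their four hydrogens.

Two of the four ring bonds break: C7-C5 and C3-N9. The other two ring bonds are the ones that change in order. C7-C3 rises to a double bond, the one in ethylene. N9-C5 rises to a double bond, the one in the isocyanate. No bond forms between atoms that were unbonded in the reactant. C5 has two bonded neighbours on the product side, and N9 also has two. C7 and C3 each have one carbon neighbour there.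

Electronic energies in the gas phase are used throughout; the two levels differ in how the energy is computed, not in the structures: the geometries are those of B3LYP-D3(BJ)/def2-SVP; each reaction energy is taken between the separate, relaxed molecules of the two sides. This step's reaction energy reads 12.9 kcal/mol at B3LYP/def2-SVP and 17.7 kcal/mol at B3LYP-D3(BJ)/def2-SVP: a shift of +4.8 kcal/mol. In this class, with 46 steps counted, shifts run from +4.4 kcal/mol to +6.2 kcal/mol in eight cases of ten, with a median of +5.2 kcal/mol; this step is among those counted and lies inside that span. As to a further step of the class, add 5.2 kcal/mol to the value at B3LYP/def2-SVP, and the result estimates that step's reaction energy at B3LYP-D3(BJ)/def2-SVP, with a margin of 1.0 kcal/mol, as far as that span reaches from the median; the margin is on the shift between the two levels alone, not on how accurate either level is. On this step: 12.9 kcal/mol plus 5.2 kcal/mol gives 18.1 kcal/mol; the value computed at B3LYP-D3(BJ)/def2-SVP is 17.7 kcal/mol; the difference, 0.4 kcal/mol, is inside the margin.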